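Read as drawn, `c1ccc([C:3]([CH:2]=[C:4]=[O:9])=[O:6])cc1` carries a phenyl ring on the ketone carbon C3, and C3 is joined through the methine carbon C2 to a ketene unit, in which C2 is double-bonded to C4 and C4 is double-bonded to O9. The ketone oxygen O6 stands on C3. The second molecule, `C[C:10](CC(F)F)=[O:5]`, is a ketone whose carbonyl carbon C10 bears O5, a methyl group and a methylene group that ends in a difluoromethyl group. The whole step reads `c1ccc([C:3]([CH:2]=[C:4]=[O:9])=[O:6])cc1.C[C:10](CC(F)F)=[O:5]>>C[C@:10]1(CC(F)F)[O:6][C:3](c2ccccc2)=[CH:2][C:4](=[O:9])[O:5]1`. The step drawn here, read from left to right, is a [4+2] cycloaddition of an alpha-oxoketene with a carbonyl compound to a 1,3-dioxin-4-one.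

The four atoms O6, C3, C2 and C4 of the first molecule meet the two atoms C10 and O5 of the second. Two bonds form: O6-C10 joins the ketone oxygen of the first molecule to the carbonyl carbon of the second, and C4-O5 joins the ketene carbon to the carbonyl oxygen of the second. No bond breaks in the drawn step. C3-C2 rises to a double bond. O6-C3 drops to a single bond, C2-C4 drops to a single bond, and C10-O5 drops to a single bond. The phenyl ring, the methyl group and the fluorinated chain take no part in the bonds that change.

The product, `C[C@:10]1(CC(F)F)[O:6][C:3](c2ccccc2)=[CH:2][C:4](=[O:9])[O:5]1`, holds a new six-membered ring made of C10, O6, C3, C2, C4 and O5. C10 now bears two ring oxygens, the methyl group and the fluorinated chain, and it is drawn as a stereocentre of one configuration. C3 bears the phenyl ring and O6, and C4 bears O5 and the carbonyl oxygen O9 outside the ring.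

The geometries come from B3LYP-D3(BJ)/def2-SVP; the barriers, electronic energies in the gas phase, count from the complex of the two partners. A complex of the two molecules lies 11.2 kcal/mol below them at B3LYP-D3(BJ)/def2-SVP, and the saddle point 4.1 kcal/mol below them: counted from the separated molecules the barrier would be negative, so the barriers here count from the complex. The depth of the complex is no sharp number here: in a double-zeta basis close partners borrow each other's basis functions, and that lowers both the complex and the transition state by a few kcal/mol against the separated molecules. Between B3LYP-D3(BJ)/def2-SVP and B3LYP-D3(BJ)/def2-TZVP this step's barrier moves by +2.4 kcal/mol: from 7.1 kcal/mol to 9.5 kcal/mol. Its class, 248 steps computed alike, has a median of +1.7 kcal/mol for that change, with eight of ten from +0.8 kcal/mol to +2.4 kcal/mol: this step lies at the upper edge of that span. In eight of ten or more of these steps the class's median, added to the barrier at B3LYP-D3(BJ)/def2-SVP, gave the barrier at B3LYP-D3(BJ)/def2-TZVP to within 0.9 kcal/mol: on a next step of the class computed alike allow for that much. On this step itself 7.1 kcal/mol with the median added gives 8.8 kcal/mol, 0.7 kcal/mol from the 9.5 kcal/mol at B3LYP-D3(BJ)/def2-TZVP: within that allowance; without the median added the miss is 2.4 kcal/mol; this step is one of the 248 steps counted.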